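Which bonds have to be made and which have to be broken in `c1coc([C:7]2=[CH:2][CH2:10][CH2:1][CH:11]=[CH:3]2)c1.O=C1OC(=O)[CH:4]=[CH:9]1>>c1coc(-[c:7]2[cH:3][cH:11][cH:1][cH:10][cH:2]2)c1.O=C1OC(=O)[CH2:4][CH2:9]1`? The step drawn here, read from left to right, is a transfer of two hydrogens from a dihydroarene to an alkene, drawn as one step. Two bonds form, H10-C9 and H1-C4, and two break, H10-C10 and C1-H1. What are you looking at on the left? The molecule `[CH:11]1=[CH:3][C:7](c2ccco2)=[CH:2][CH2:10][CH2:1]1` has a six-membered carbon ring running C7, C2, C10, C1, C11, C3 and back to C7. Its two double bonds are C7-C2 and C11-C3, and C7 and C3 are neighbours in the ring: a conjugated diene. The ring carries one substituent, a furan ring, joined to C7 through the furan carbon next to the furan oxygen. And the atoms that give up hydrogen? C10 and C1 are neighbouring methylene carbons, each with two hydrogens and no substituent; H10 is one of the pair on C10, H1 one of the pair on C1. C2 stands between C10 and C7, and C11 and C3 stand between C1 and C7. Now the partner, `O=C1[CH:9]=[CH:4]C(=O)O1`: a five-membered ring of four carbons and one oxygen, a cyclic anhydride. C4 and C9 are its two alkene carbons, each with one hydrogen and one carbonyl neighbour. Where do the hydrogens land? H10 lands on C9 and the former H1 on C4, and C9-C4 drops to a single bond. In the six-membered ring, C10-C1, C10-C2 and C1-C11 gain double-bond character, while C11-C3 and C7-C2 give up double-bond character. What is new on the right? In `[cH:1]1[cH:11][cH:3][c:7](-c2ccco2)[cH:2][cH:10]1` that ring is a benzene ring with the furan ring on C7, and in `O=C1[CH2:9][CH2:4]C(=O)O1` C4 bears the former H1 and C9 bears the former H10 as methylene carbons of the saturated anhydride. Electronic energies in the gas phase, barriers from the separated molecules; both levels on geometries from B3LYP-D3(BJ)/def2-SVP. 27.2 kcal/mol at M06-2X/def2-TZVP, 28.8 kcal/mol at ωB97M-V/def2-TZVP: this step's barrier moves by +1.6 kcal/mol between the two. Its class, 33 steps computed alike, has a median of +1.3 kcal/mol for that change, with eight of ten from +0.9 kcal/mol to +1.7 kcal/mol: this step lies inside that span. In eight of ten or more of these steps the class's median, added to the barrier at M06-2X/def2-TZVP, gave the barrier at ωB97M-V/def2-TZVP to within 0.4 kcal/mol: on a next step of the class computed alike allow for that much. On this step itself 27.2 kcal/mol with the median added gives 28.5 kcal/mol, 0.3 kcal/mol from the 28.8 kcal/mol at ωB97M-V/def2-TZVP: within that allowance; with nothing added the two barriers lie 1.6 kcal/mol apart; this step is itself among the 33 steps counted.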